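Notes to self on the addition of `C=CC(=O)OC` to `C=C/C=C/N(C)C`, labelled as `CN(C)/[CH:5]=[CH:2]/[CH:9]=[CH2:6].COC(=O)[CH:1]=[CH2:4]>>COC(=O)[C@@H:1]1[C@H:5](N(C)C)[CH:2]=[CH:9][CH2:6][CH2:4]1`.

Start with what the drawings show. In the diene `CN(C)/[CH:5]=[CH:2]/[CH:9]=[CH2:6]` the four reacting carbons run C5, C2, C9, C6. C5 carries the dimethylamino group, and C6 is a plain methylene end. In the alkene `COC(=O)[CH:1]=[CH2:4]` the methyl ester group sits on C1, and C4 is the unsubstituted methylene end. In the product `COC(=O)[C@@H:1]1[C@H:5](N(C)C)[CH:2]=[CH:9][CH2:6][CH2:4]1` C5 is joined to C1, so the amino-bearing carbon and the ester-bearing carbon end up as neighbours in a cyclohexene ring.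

The bookkeeping of bonds reads off directly. C6-C4 forms and C5-C1 forms. C9-C2 rises to a double bond. C6-C9 drops to a single bond, C2-C5 drops to a single bond, and C4-C1 drops to a single bond. At the saddle point the reacting atoms form a ring of six atoms; the diene is s-cis there and the approach is endo.

The saddle point and the minima on both sides were optimised at B3LYP-D3(BJ)/def2-SVP in the gas phase. Every other level named below is an energy evaluation on those structures. Convention for these notes: what follows is electronic energy at B3LYP-D3(BJ)/def2-SVP in the gas phase wherever nothing else is named, with each barrier counted from the separated molecules.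

Questions to keep in mind. How high is the barrier at the level of the geometries? What does each of the other three levels give for it? By how much, and which way, does each one differ from the geometry's own level?

For the barriers, keeping the structures of the saddle point and of the minima on both sides as B3LYP-D3(BJ)/def2-SVP gave them, the barrier in electronic energy above the separated molecules in the gas phase is 4.0 kcal/mol at B3LYP-D3(BJ)/def2-SVP, 8.6 kcal/mol at B3LYP-D3(BJ)/def2-TZVP, 11.1 kcal/mol at M06-2X/def2-TZVP and 11.9 kcal/mol at ωB97X-D/def2-TZVP.

Reaction energies get their own paragraph. The level of the geometries yields a reaction energy in electronic energy between the separate, relaxed molecules of the two sides at B3LYP-D3(BJ)/def2-SVP in the gas phase that comes to -35.6 kcal/mol. Next in the same order comes a reaction energy in electronic energy between the separate, relaxed molecules of the two sides at B3LYP-D3(BJ)/def2-TZVP//B3LYP-D3(BJ)/def2-SVP in the gas phase that comes to -27.5 kcal/mol. The third entry is a reaction energy in electronic energy between the separate, relaxed molecules of the two sides at M06-2X/def2-TZVP//B3LYP-D3(BJ)/def2-SVP in the gas phase that comes to -35.2 kcal/mol. The fourth is a reaction energy in electronic energy between the separate, relaxed molecules of the two sides at ωB97X-D/def2-TZVP//B3LYP-D3(BJ)/def2-SVP in the gas phase that comes to -36.6 kcal/mol.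

Now the shifts of the barrier against the geometry's own level, same order of levels. Keeping the method and changing only the basis set, going from B3LYP-D3(BJ)/def2-SVP to B3LYP-D3(BJ)/def2-TZVP//B3LYP-D3(BJ)/def2-SVP, in electronic energy in the gas phase, raises the barrier, counted from the separated molecules, by 4.6 kcal/mol. For the next level, going from B3LYP-D3(BJ)/def2-SVP to M06-2X/def2-TZVP//B3LYP-D3(BJ)/def2-SVP, in electronic energy in the gas phase, raises the barrier, counted from the separated molecules, by 7.1 kcal/mol. For the remaining one, going from B3LYP-D3(BJ)/def2-SVP to ωB97X-D/def2-TZVP//B3LYP-D3(BJ)/def2-SVP, in electronic energy in the gas phase, raises the barrier, counted from the separated molecules, by 7.9 kcal/mol.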